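Notes to self, start from the drawing, `C=[C:3]1[O:4][C:6](=O)[C@@:9]1(C)C(F)(F)F>>C=[C:3]=[C:9](C)C(F)(F)F.O=[C:6]=[O:4]`: the reactant `C=[C:3]1[O:4][C:6](=O)[C@@:9]1(C)C(F)(F)F` is a four-membered ring of C3, O4, C6 and C9, with a methylene group double-bonded to C3, a carbonyl oxygen on C6, and a methyl group and a trifluoromethyl group on C9. As drawn, from left to right, this step is a loss of carbon dioxide from a 4-alkylidene beta-lactone to an allene. O4 is the ring oxygen, bridging C3 and C6, and C6 is the lactone carbonyl carbon. C9 is quaternary and is the one stereocentre of the reactant. None of the four ring atoms carries a hydrogen; the hydrogens all sit on the methylene and methyl groups. Two ring bonds break, C9-C6 and O4-C3, and as drawn these lie opposite each other in the ring. The other two ring bonds, C9-C3 and C6-O4, each rise to a double bond. The ring is gone and two molecules come out. In `C=[C:3]=[C:9](C)C(F)(F)F`, C3 now bears two double bonds, one to the methylene carbon and one to C9, and C9 has lost its stereocentre. In `O=[C:6]=[O:4]`, C6 bears two double bonds to oxygen, one of them to O4. On geometries from B3LYP-D3(BJ)/def2-SVP throughout: electronic energies in the gas phase, with barriers from the reactant at its lowest located minimum. This step's barrier reads 48.4 kcal/mol at B3LYP-D3(BJ)/def2-SVP and 51.7 kcal/mol at ωB97M-V/def2-TZVP, a move by +3.3 kcal/mol. For that change the class's median is +3.9 kcal/mol over 60 steps computed alike; eight of ten lie between +3.3 kcal/mol and +4.5 kcal/mol; this step lies at the lower edge of that span. Take the barrier at B3LYP-D3(BJ)/def2-SVP of a next step computed alike and add the median of its class; the barrier at ωB97M-V/def2-TZVP should lie within 0.6 kcal/mol of that: the sum lay that near in eight of ten or more of the steps counted. This step's own barriers, 48.4 kcal/mol at B3LYP-D3(BJ)/def2-SVP and 51.7 kcal/mol at ωB97M-V/def2-TZVP, differ by 3.3 kcal/mol; the class's median added gives a sum of 52.3 kcal/mol, 0.6 kcal/mol away: within the allowance. This step is itself among the 60 steps counted.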